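Two bonds have to be made in `CO[C:9](C)=[C:2]=O.CCC[CH:3]=[O:7]>>CCC[C@@H:3]1[C@:9](C)(OC)[C:2](=O)[O:7]1`: C9-C3 forms and C2-O7 forms, while C9-C2 and C3-O7 each drops to a single bond. The step drawn here, read from left to right, is a [2+2] cycloaddition of a ketene with a carbonyl compound to a beta-lactone.

Take the partners one at a time, the way I would read them off a reaction scheme. The ketene is `CO[C:9](C)=[C:2]=O`. Its run of two double bonds goes from C9 through C2 to a terminal oxygen. That oxygen carries no label, and it stays on C2 as the carbonyl oxygen of the product. C9 is the substituted end: it bears a methyl group and a methoxy group, and no hydrogen. C2 has no substituent at all, only C9 on one side and its oxygen on the other.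

The other partner is butanal, `CCC[CH:3]=[O:7]`. C3 is the aldehyde carbon, with one hydrogen and a straight propyl chain on it. O7 is the carbonyl oxygen and is bonded to C3 alone. Neither partner carries a formal charge.

The pairing is carbon to carbon at one end and carbon to oxygen at the other: C9 goes onto C3, and C2 goes onto O7. Each end of the C9-C2 unit meets one end of the C3-O7 unit, so a ring closes. Nothing leaves, and no hydrogen moves: every atom of both partners ends up in the product.

The product is `CCC[C@@H:3]1[C@:9](C)(OC)[C:2](=O)[O:7]1`. Walk around its four-membered ring and you pass C3, C9, C2 and O7, then back to C3. C9 now has four neighbours: its methyl carbon, its methoxy oxygen, C2 and C3. Next door, C3 holds its propyl chain, its hydrogen, C9 and O7. That makes C3 and C9 two adjacent stereocentres, and each is drawn with a defined configuration. C2 is the ring carbonyl carbon, between C9 and O7, and O7 is the ring oxygen, between C2 and C3. The methyl group, the methoxy group and the propyl chain come through unchanged.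

How far have C9-C3 and C2-O7 come at the saddle point of this step?

A bond's progress is the share made of its change in Wiberg bond order from end to end of the path; the energies, electronic, in the gas phase, at B3LYP-D3(BJ)/def2-SVP, count from the complex of the two partners. This step's barrier is 17.2 kcal/mol and its reaction energy -35.2 kcal/mol. The saddle point in numbers: C9-C3 2.44 Å (bond order 0.20) and C2-O7 1.90 Å (bond order 0.34). There the two forming bonds have come 26% of their way on the mean; in its class, 342 steps computed alike, the median is 34% and eight of ten lie between 29% and 41%: this step lies under the lower end of that span. These steps split at their median reaction energy, -30.7 kcal/mol: the more downhill half has its saddle points at a median of 32%, the other half at 36%: 4 points apart, the more downhill half the less far along, but step by step the tie is weak (a correlation of +0.33 between reaction energy and progress; under +0.50): in this class the two halves do not part clearly; this step is of the more downhill half. Beside two other classes computed alike, from the most downhill on, each with its median reaction energy and the median of how far the bonds have come at its saddle points: 123 steps of the kind a 1,3-dipolar cycloaddition of an azomethine ylide to an alkyne: -67.2 kcal/mol, 21%; this step's own class, 342 steps: -30.7 kcal/mol, 34%; 382 steps of the kind an azide-tetrazole ring closure: +0.9 kcal/mol, 36%. Within 7 points of the median of this step's class: there lie eight of ten or more of its steps, and so much a next step of the class has to allow for. At the more reliable ωB97M-V/def2-TZVP the median reaction energy for the azide-tetrazole ring closure would be about -5 kcal/mol in place of +0.9 kcal/mol, so over half of the steps counted for it are downhill, not uphill.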